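How far does the barrier of a step like this one depend on the kind of calculation, and what should I allow for on the next one?

Start with the drawing, and read it from the reacting atoms outward: `[O:4]=[CH2:9].[H]/N=C\[NH:2][CH3:7]>>[OH:4][CH3:9].[H]/N=C\[N:2]=[CH2:7]`. A class here gathers steps in which the same bonds change; in this step a carbon-hydrogen bond forms, a hydrogen-oxygen bond forms, a carbon-hydrogen bond breaks, a hydrogen-nitrogen bond breaks, a carbon-nitrogen single bond becomes a double bond and a carbon-oxygen double bond becomes a single bond; its fellow members are steps that start from two molecules, from a public data set, recomputed here. For the class it counts which bonds change and which of them share an atom, nothing else in the molecules; no member has more than 9 non-hydrogen atoms.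

Now the groups at those atoms. The smaller molecule is formaldehyde: C9 carries two hydrogens and is double-bonded to O4, which bears nothing further. The other molecule is a methylated formamidine. Its N2 bears H2, the methyl carbon C7 and an unlabelled carbon; that carbon has one hydrogen of its own and a double bond to a terminal nitrogen with one hydrogen. C7 bears H7 and two further hydrogens, which puts H7 and H2 on neighbouring atoms. The two hydrogens pass across to the carbonyl group: H2 goes from N2 to O4, and H7 goes from C7 to C9. The N2-H2 and C7-H7 bonds break, and the O4-H2 and C9-H7 bonds form. C7-N2 rises to a double bond, and C9-O4 drops to a single bond. At the saddle point the reacting atoms O4, H2, N2, C7, H7 and C9 form a ring of six atoms. What is new in the products is methanol, whose C9 now bears three hydrogens and whose O4 bears the former H2, and C7 as a methylene end double-bonded to N2.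

Gas phase, electronic energies, barriers from the separated molecules; the geometries come from B3LYP-D3(BJ)/def2-SVP. +8.9 kcal/mol: by so much this step's barrier moves from B3LYP-D3(BJ)/def2-SVP, 31.1 kcal/mol, to ωB97M-V/def2-TZVP, 40.0 kcal/mol. Eight of ten of the 47 steps of its class computed alike show a move between +8.6 kcal/mol and +10.5 kcal/mol, with a median of +9.7 kcal/mol: this step lies inside that span. What carries over to a next step computed alike is the barrier at B3LYP-D3(BJ)/def2-SVP plus the class's median, with an allowance of 1.1 kcal/mol, as an estimate of the barrier at ωB97M-V/def2-TZVP: the sum lay that near in eight of ten or more of the steps counted. Taken as it is, this step's barrier at B3LYP-D3(BJ)/def2-SVP misses the one at ωB97M-V/def2-TZVP by 8.9 kcal/mol; the sum with the median, 40.8 kcal/mol, is 0.8 kcal/mol off, within the allowance. The 47 steps counted include this step.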